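Let us put both molecules on the board and read them before we ask for any energy. On the left stands `N#C[C:8]#[N+:5][O-:3]`. C8 carries a cyano group on one side and is triply bonded to N5 on the other; N5 bears the formal positive charge and O3, at the end of the chain, the formal negative one. On the right stands `CS[CH:1]=[CH2:6]`. C1 is the alkene carbon that holds the methylthio group, and C6 is the unsubstituted methylene end.

Now the product, `CS[C@@H:1]1[C:8](C#N)=[N:5][O:3][CH2:6]1`. It is a ring of five atoms as drawn: C1, C8, N5, O3 and C6. We read the connections off directly. C8-C1 forms, which joins the cyano-bearing carbon to the sulfur-bearing carbon. O3-C6 forms, which ties the oxygen end to the methylene end. Inside the chain, C8-N5 drops to a double bond. In the alkene, C1-C6 drops to a single bond. The cyano group and the methylthio group end up on neighbouring ring carbons, and C1 becomes a stereocentre.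

That leaves us with things the drawing cannot tell. How high is the barrier? Where along the path does the transition state lie? How long are the two new contacts there, and what are their bond orders? And how many stages does the path have?

We need two conventions before we walk along it. For the energies, what follows is electronic energy at B3LYP-D3(BJ)/def2-SVP in the gas phase wherever nothing else is named, with each barrier counted from the complex of the two partners. For the bonds, the bond orders are of Wiberg's kind, in the IAO basis.

We start at the reactant end of the stretch and look at the two pairs of atoms that are to be joined, C8 with C1 and O3 with C6. In the calculation, at 2% of the stretch of the path in which the bonds change the electronic energy at B3LYP-D3(BJ)/def2-SVP in the gas phase is 11.4 kcal/mol above the complex of the two partners, with C8-C1 at 2.57 Å (bond order 0.06), O3-C6 at 2.54 Å (0.05).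

The next thing to watch is the top of the profile, with the same two distances and the same two bond orders read there. The reacting atoms form a ring of five atoms at that place. The optimised saddle point is found where at 32% of that stretch the energy is 17.9 kcal/mol, with C8-C1 at 2.23 Å (bond order 0.29), O3-C6 at 2.28 Å (0.24).

On the question of position we can add a statement about progress: judged by how far the bond changes have come, the transition state is early.

What about the pacing of the two new bonds on the way to the product? For the carbon-carbon contact, C8-C1 reaches half of its change at 47% of the stretch of the path in which the bonds change. For the oxygen-carbon contact, O3-C6 reaches half of its change at 52% of that stretch.

As for the form of the whole profile, the path has a single stage.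

We close with the height itself, written once for each level we have. The path we have walked has a barrier in electronic energy above the complex of the two partners at B3LYP-D3(BJ)/def2-SVP in the gas phase that comes to 17.9 kcal/mol. A single-point energy on the same geometries yields a barrier in electronic energy above the complex of the two partners at ωB97M-V/def2-TZVP//B3LYP-D3(BJ)/def2-SVP in the gas phase that comes to 19.7 kcal/mol.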